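`[H]/[N:8]=[C:4](\N)C[C:7](C)=[C:9](N)N`

The reactant carries its functional groups at both ends of a short chain. C4 bears an amino group and is doubly bonded to N8, which holds one hydrogen, while C7 bears a methyl group and is doubly bonded to C9, which bears two amino groups. One methylene carbon joins C4 to C7. The reaction as drawn is `[H]/[N:8]=[C:4](\N)C[C:7](C)=[C:9](N)N>>C[C:7]12C[C:4]1(N)[NH:8][C:9]2(N)N`. Two bonds form, C4-C7 and C9-N8, and C9-C7 and C4-N8 each drop to a single bond. The drawn product has a three-membered ring of C7, the methylene carbon and C4, fused along C4-C7 to a four-membered ring of C7, C4, N8 and C9.

From these two small fused rings one would expect a product lying above the reactant, and the forecaster concluded that the transition state should sit late. The forecaster reasoned that C7 should be the nucleophilic end of the carbon-carbon double bond, with C4 as the electrophilic partner. It reasoned that C7 would attack C4 first, which would leave positive charge spread over C9 and its two amino groups and negative charge on N8. Only once that separation existed should N8 swing onto C9. The forecaster concluded that C4-C7 would change earlier and that the path would run in two stages through one saddle point. It expected a barrier burdened by the distortion of the carbon skeleton and by the penalty for a thermal pairing of two pi bonds.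

The level is B3LYP-D3(BJ)/def2-SVP in the gas phase and the energies are given in electronic energy, unless something else is named; a barrier is counted from the minimum at the reactant end of the path. By bond order is meant the Wiberg bond order in the IAO basis.

Where does the transition state lie? The transition state comes at 46% of the stretch of the path in which the bonds change. As for its position, the blind forecast that the transition state would be late does not hold: the two forming bonds have made 55% of their change in bond order at the transition state, on average: by that measure (under 40% early, over 60% late) it is central; where it lies on the way, in per cent of the stretch, is another measure.

The saddle point carries a 60.5 kcal/mol barrier in electronic energy above the minimum at the reactant end of the path at ωB97M-V/def2-TZVP//B3LYP-D3(BJ)/def2-SVP in the gas phase. On the path itself the climb comes out as a 62.5 kcal/mol barrier in electronic energy above the minimum at the reactant end of the path at B3LYP-D3(BJ)/def2-SVP in the gas phase. The blind forecast of 48.0 kcal/mol for the barrier in electronic energy above the minimum at the reactant end of the path at B3LYP-D3(BJ)/def2-SVP in the gas phase lies 14.5 kcal/mol under the calculated value.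

Do the two forming bonds change together or one after the other? The blind forecast that C4-C7 would change before C9-N8 along the path does not hold: along the path C4-C7 lags behind C9-N8. On the scale of the stretch, C9-N8 is half changed at 27% of the stretch of the path in which the bonds change, and C4-C7 is half changed at 66% of that stretch. Regarding the overall course, the blind forecast that the path would run in two stages does not hold: the path runs in one stage.

Turning to C4-C7 and C9-N8, 51% into the stretch of the path in which the bonds change, the electronic energy at B3LYP-D3(BJ)/def2-SVP in the gas phase stands at 62.3 kcal/mol above the minimum at the reactant end of the path; C4-C7 is 2.23 Å long (bond order 0.30), C9-N8 is 1.54 Å long (0.84). The bond to watch then is C4-C7: 99% into that stretch the energy stands at 46.4 kcal/mol; C4-C7 is 1.69 Å long (bond order 0.76), C9-N8 is 1.48 Å long (0.94).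

At 99% of that stretch the path is not yet at its end: the energy there lies 10.5 kcal/mol above the minimum at the product end of the path. The calculation finds a reaction energy in electronic energy between the minima at the two ends of the path at B3LYP-D3(BJ)/def2-SVP in the gas phase that comes to 35.9 kcal/mol.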